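What can be trusted before any energy is known? Only the drawing. In `C1CCC(S[C:2]([O:3][CH2:7][CH:9]=[CH2:4])=[S:5])C1` C2 carries three atoms: O3, the doubly bonded S5 and a further sulfur that leads to the cyclopentyl ring. O3 bears the allyl chain, with C7 on the oxygen, C9 in the middle and C4 at the alkene end. The drawn change is `C1CCC(S[C:2]([O:3][CH2:7][CH:9]=[CH2:4])=[S:5])C1>>C1CCC(S[C:2](=[O:3])[S:5][CH2:4][CH:9]=[CH2:7])C1`. S5-C4 forms and O3-C7 breaks. C2-O3 rises to a double bond, S5-C2 drops to a single bond, C7-C9 rises to a double bond and C9-C4 drops to a single bond. As drawn, from left to right, this step is a concerted [3,3] rearrangement of an O-allylic thiono compound to the S-allylic thiolo compound.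

How high is the climb? The saddle point holds its six reacting atoms in a ring, in the boat form. The forecaster reasoned that a boat would lie above a chair. It argued that the long forming bond to sulfur should keep that gap small. And the energy of the whole step? The forecaster judged that the carbonyl gained would be far stronger than the thiocarbonyl lost. It reasoned that this gain should outweigh the loss of the stronger carbon-oxygen single bond. It concluded that the step would run clearly downhill.

Which barrier, though, and counted from where? Barriers are counted from the reactant at its lowest located minimum; unless something else is named they are given in electronic energy, in the gas phase, at ωB97M-V/def2-TZVP//B3LYP-D3(BJ)/def2-SVP. For this saddle point the calculation gives a 31.5 kcal/mol barrier in electronic energy above the reactant at its lowest located minimum at ωB97M-V/def2-TZVP//B3LYP-D3(BJ)/def2-SVP in the gas phase. The blind forecast of 30.0 kcal/mol for the barrier in electronic energy above the reactant at its lowest located minimum at ωB97M-V/def2-TZVP//B3LYP-D3(BJ)/def2-SVP in the gas phase came out 1.5 kcal/mol too low, which counts as a hit.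

A sceptic next asks about the zero. Counted from the minimum at the reactant end of the path, the climb is a 31.5 kcal/mol barrier in electronic energy above the minimum at the reactant end of the path at ωB97M-V/def2-TZVP//B3LYP-D3(BJ)/def2-SVP in the gas phase.

What happens when the geometries stay and the level changes? On the geometries optimised at B3LYP-D3(BJ)/def2-SVP, the saddle point's and those of the minima on both sides, the barrier in electronic energy above the reactant at its lowest located minimum in the gas phase comes to 26.1 kcal/mol at B3LYP-D3(BJ)/def2-SVP, 32.8 kcal/mol at M06-2X/def2-TZVP, 28.0 kcal/mol at PBE0-D3(BJ)/def2-TZVP, 30.2 kcal/mol at ωB97X-D/6-311+G(d,p) and 31.5 kcal/mol at ωB97M-V/def2-TZVP. How far does each level stand from the one that made the geometries? Set against B3LYP-D3(BJ)/def2-SVP, M06-2X/def2-TZVP//B3LYP-D3(BJ)/def2-SVP raises the barrier, counted from the reactant at its lowest located minimum, by 6.7 kcal/mol, both in electronic energy in the gas phase. Next, set against B3LYP-D3(BJ)/def2-SVP, PBE0-D3(BJ)/def2-TZVP//B3LYP-D3(BJ)/def2-SVP raises the barrier, counted from the reactant at its lowest located minimum, by 1.9 kcal/mol, both in electronic energy in the gas phase. And set against B3LYP-D3(BJ)/def2-SVP, ωB97X-D/6-311+G(d,p)//B3LYP-D3(BJ)/def2-SVP raises the barrier, counted from the reactant at its lowest located minimum, by 4.1 kcal/mol, both in electronic energy in the gas phase.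

Where does the step lead? The calculation yields a reaction energy of -11.1 kcal/mol in electronic energy between the minima at the two ends of the path at B3LYP-D3(BJ)/def2-SVP in the gas phase. The step shows a reaction energy of -12.4 kcal/mol in electronic energy between the minima at the two ends of the path at ωB97M-V/def2-TZVP//B3LYP-D3(BJ)/def2-SVP in the gas phase. The step also has a reaction energy of -14.6 kcal/mol in electronic energy between the separate, relaxed molecules of the two sides at ωB97M-V/def2-TZVP//B3LYP-D3(BJ)/def2-SVP in the gas phase. The blind forecast of -16.0 kcal/mol for the reaction energy in electronic energy between the separate, relaxed molecules of the two sides at ωB97M-V/def2-TZVP//B3LYP-D3(BJ)/def2-SVP in the gas phase came out 1.4 kcal/mol too low, which counts as a hit.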